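The drawing to read is `Clc1ccccc1[C:1]#[N+:7][O-:4].C[C:9]#[C:6]C(F)(F)F>>C[c:9]1[c:1](-c2ccccc2Cl)[n:7][o:4][c:6]1C(F)(F)F`. C1 carries an ortho-chlorophenyl ring and is bonded to N7, and N7 carries O4. In the other partner, C9 carries a methyl group and C6 a trifluoromethyl group, with a triple bond between them. The bonds C1-C9 and O4-C6 form. The product is drawn with a ring of five atoms, one nitrogen and one oxygen among them.

As drawn, from left to right, this step is a 1,3-dipolar cycloaddition of a nitrile oxide to an alkyne.

The forecaster reasoned that the trifluoromethyl group would lower the alkyne's LUMO and give a lower barrier than a plain alkyne. It reasoned that the second substituent on the alkyne would push the other way. The forecaster expected a strong drive toward product. It reasoned that two pi bonds would be traded for two sigma bonds and that a high-energy dipole would end up in a new heterocycle.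

For the numbers, the level is ωB97M-V/def2-TZVP//B3LYP-D3(BJ)/def2-SVP in the gas phase, the energies are given in electronic energy and a barrier is counted from the separated molecules, unless something else is named. Bare electronic energy comes first, with a 14.8 kcal/mol barrier at ωB97M-V/def2-TZVP//B3LYP-D3(BJ)/def2-SVP in the gas phase, in electronic energy, above the separated molecules. The blind forecast of 12.0 kcal/mol for the barrier in electronic energy above the separated molecules at ωB97M-V/def2-TZVP//B3LYP-D3(BJ)/def2-SVP in the gas phase proved 2.8 kcal/mol too low.

What a chemist reads as the barrier depends on the kind of energy. With zero-point energy the calculation has a 15.5 kcal/mol barrier at ωB97M-V/def2-TZVP//B3LYP-D3(BJ)/def2-SVP in the gas phase, in electronic energy with zero-point energy, above the separated molecules. Enthalpy comes next, with a 15.1 kcal/mol barrier at ωB97M-V/def2-TZVP//B3LYP-D3(BJ)/def2-SVP in the gas phase, in enthalpy, above the separated molecules. Free energy brings a 28.1 kcal/mol barrier at ωB97M-V/def2-TZVP//B3LYP-D3(BJ)/def2-SVP in the gas phase, in free energy (harmonic, 1 atm), above the separated molecules.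

Low modes after Grimme means that each vibration's entropy lies between that of a harmonic oscillator and that of a free rotor, nearer the rotor the softer the vibration, while zero-point energy and enthalpy stay harmonic. That treatment gives a 29.1 kcal/mol barrier at ωB97M-V/def2-TZVP//B3LYP-D3(BJ)/def2-SVP in the gas phase, in free energy (low modes after Grimme, 1 atm), above the separated molecules.

Changing the standard state, with harmonic vibrations again, gives a 26.2 kcal/mol barrier at ωB97M-V/def2-TZVP//B3LYP-D3(BJ)/def2-SVP in the gas phase, in free energy (harmonic, 1 M), above the separated molecules. The same change with the Grimme treatment comes to a 27.2 kcal/mol barrier at ωB97M-V/def2-TZVP//B3LYP-D3(BJ)/def2-SVP in the gas phase, in free energy (low modes after Grimme, 1 M), above the separated molecules.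

Every count so far starts from the separated molecules. The complex of the two partners is another starting point. Counted from there, bare electronic energy gives a 19.5 kcal/mol barrier at ωB97M-V/def2-TZVP//B3LYP-D3(BJ)/def2-SVP in the gas phase, in electronic energy, above the complex of the two partners. From that same complex, free energy gives a 22.6 kcal/mol barrier at ωB97M-V/def2-TZVP//B3LYP-D3(BJ)/def2-SVP in the gas phase, in free energy (harmonic, 1 M), above the complex of the two partners.

Now for where the step leads. The path ends with a reaction energy of -76.8 kcal/mol at ωB97M-V/def2-TZVP//B3LYP-D3(BJ)/def2-SVP in the gas phase, in electronic energy, between the minima at the two ends of the path. Its two ends also carry a reaction energy of -69.4 kcal/mol at B3LYP-D3(BJ)/def2-SVP in the gas phase, in electronic energy, between the minima at the two ends of the path. The two sides show a reaction energy of -81.4 kcal/mol at ωB97M-V/def2-TZVP//B3LYP-D3(BJ)/def2-SVP in the gas phase, in electronic energy, between the separate, relaxed molecules of the two sides. The blind forecast of -66.0 kcal/mol for the reaction energy in electronic energy between the separate, relaxed molecules of the two sides at ωB97M-V/def2-TZVP//B3LYP-D3(BJ)/def2-SVP in the gas phase proved 15.4 kcal/mol too high.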